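The chloro member: `CC(C)[C:5]#[N+:7][O-:3].C/[CH:6]=[CH:9]/Cl>>CC(C)[C:5]1=[N:7][O:3][C@@H:6](C)[C@@H:9]1Cl`. The methyl member: `CC(C)[C:5]#[N+:7][O-:3].C/[CH:9]=[CH:6]/C>>CC(C)[C:5]1=[N:7][O:3][C@H:6](C)[C@H:9]1C`. One class holds both reactions shown: taken from left to right as drawn, either one is a 1,3-dipolar cycloaddition of a nitrile oxide to an alkene.

Both reactions start from the same nitrile oxide, with an isopropyl group on C5, and both carry a methyl group on C6. The left-hand side of each reaction has two separate molecules: that nitrile oxide, with its chain of C5, N7 and O3, and an alkene whose doubly bonded carbons are C6 and C9. The right-hand side of each has one molecule, a five-membered ring of C5, N7, O3, C6 and C9. The ring holds two new bonds: C5-C9 forms and O3-C6 forms. C9-C6 drops to a single bond. C5-N7 is a triple bond on the left and a double bond on the right, and the formal charges on N7 and O3 are gone. The one group that differs between the two members sits on C9. In the chloro member it is a chlorine atom, and in the methyl member it is a methyl group. That group is attached directly to an atom whose bonds change: on the left C9 is an alkene carbon, and on the right it is a ring carbon bonded to C5.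

For both members the reaction energy is taken between the separate, relaxed molecules of the two sides, right-hand side less left-hand side; which member has the lower, that is the more negative, reaction energy is said only for differences above 1.0 kcal/mol; at neither level is a structure relaxed again: reactants and products stand as optimised at B3LYP-D3(BJ)/def2-SVP; what is compared throughout is the electronic reaction energy in the gas phase. At B3LYP-D3(BJ)/def2-SVP the chloro member shows a reaction energy of -44.6 kcal/mol, the methyl member one of -43.2 kcal/mol; the difference comes to 1.4 kcal/mol, and the lower value belongs to the chloro member. At B3LYP-D3(BJ)/def2-TZVP the reaction energy of the chloro member is -39.5 kcal/mol and that of the methyl member -38.4 kcal/mol, so that the chloro member lies 1.1 kcal/mol lower. The difference, the methyl member's reaction energy less the chloro member's, is what a formal exchange would cost or give: the methyl member's reaction forwards together with the chloro member's backwards. Between B3LYP-D3(BJ)/def2-SVP and B3LYP-D3(BJ)/def2-TZVP the shifts in reaction energy are +5.1 kcal/mol for the chloro member, +4.8 kcal/mol for the methyl member; the difference reads +1.4 kcal/mol at B3LYP-D3(BJ)/def2-SVP and +1.1 kcal/mol at B3LYP-D3(BJ)/def2-TZVP and so changes by 0.3 kcal/mol. Within the class (865 counted pairs from 961 reactions), one reaction energy shifts by 4.4 kcal/mol and a pair's difference by 0.5 kcal/mol (median sizes); in eight pairs out of ten the difference changes by 0.9 kcal/mol at most; 624 pairs can be ranked at B3LYP-D3(BJ)/def2-SVP, and at B3LYP-D3(BJ)/def2-TZVP the ranking is unchanged in 541, reversed in none and lost, as too close, in 83; this pair was itself counted. Looking ahead to the next pair of this class, the difference at B3LYP-D3(BJ)/def2-SVP serves as the estimate at B3LYP-D3(BJ)/def2-TZVP, to within 0.9 kcal/mol eight times out of ten; the ranking is kept in 541 of 624 ranked pairs; single reaction energies are shifted at least twice as much, 4.4 kcal/mol against 0.5 kcal/mol in the median; the counts compare one setting with the other and give no verdict on either level. Carried over unchanged, this pair's difference would be off by 0.3 kcal/mol, within the 0.9 kcal/mol allowed; the chloro member stays the lower member, at B3LYP-D3(BJ)/def2-SVP and at B3LYP-D3(BJ)/def2-TZVP.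

How often such an estimate holds was counted on some computed cases of the class; for further cases it may hold less often.

B3LYP-D3(BJ)/def2-TZVP puts the reaction energies too high: on the same geometries ωB97M-V/def2-TZVP gives -49.9 kcal/mol for the chloro member and -49.5 kcal/mol for the methyl member.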